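`C=[C:8](C/[C:4](O)=[C:6](\C)O)[O:5]N`

Which bonds have to be made and broken among C4, C6, C8 and O5 in `C=[C:8](C/[C:4](O)=[C:6](\C)O)[O:5]N>>C=[C:8]1C[C@@:4]1(O)[C@:6](C)(O)[O:5]N`, what barrier does this step carry, how far is that barrier corrected, and what margin serves for a further step?

In this step, as in every member of its class, a carbon-carbon bond forms, a carbon-oxygen bond forms, a carbon-oxygen bond breaks and a carbon-carbon double bond becomes a single bond; the members are steps that start from one molecule, all from a public data set and recomputed here. The class takes in which changing bonds share an atom and leaves out all else in a structure; in size the members go up to 10 non-hydrogen atoms.

Here the bonds to be made are C4-C8 and C6-O5, the bond to be broken is C8-O5, and C4-C6 drops to a single bond. The reactant is one open chain with no ring. At one end of the chain a methylene group is doubly bonded to C8. C8 also carries O5, and O5 carries an amino group. A second methylene group links C8 to C4. C4 bears a hydroxyl group and is doubly bonded to C6, and C6 bears a hydroxyl group and a methyl group. None of C4, C6 and C8 carries a hydrogen atom as drawn. All the reacting atoms therefore lie in a single molecule: C4 and C6 are neighbours, C8 and O5 are neighbours, and one carbon separates C4 from C8.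

At the saddle point the reacting atoms C4, C8, O5 and C6 form a ring of four atoms.

New in the product is a three-membered ring of C4, C8 and the methylene carbon between them. C8 now bears two ring bonds and its doubly bonded methylene group, and no oxygen. C4 now bears two ring bonds, its hydroxyl group and a single bond to C6. C6 now bears O5 beside its methyl and hydroxyl groups, and both C4 and C6 are drawn with a defined configuration.

Both barriers count from the minimum at the reactant end of the path, at B3LYP-D3(BJ)/def2-SVP in the gas phase, with geometries and harmonic frequencies of that level; in this class one molecule passes through the saddle point. The zero-point energy is the vibrational energy left at absolute zero; the saddle point's share less the starting point's is added to the electronic barrier. This step's barrier: 74.1 kcal/mol in electronic energy, 71.6 kcal/mol with zero-point energy; the correction is -2.5 kcal/mol. 120 steps of the class are counted: their median correction is -2.5 kcal/mol, and four of five run from -3.4 kcal/mol to -1.7 kcal/mol; this step's correction lies inside that range. With 2.5 kcal/mol taken off, the electronic barrier met the barrier with zero-point energy within 0.9 kcal/mol in at least four of five counted steps; the same serves for a further step of the class. Here: 71.6 kcal/mol with the median correction, 71.6 kcal/mol by the calculation: 0.0 kcal/mol apart, inside the margin.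

How often such an estimate holds was counted on some computed cases of the class; for further cases it may hold less often.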